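What has to be known before a barrier can be quoted? Start with the drawn structure, `FC(F)(F)Oc1c[cH:9][cH:1][cH:6][c:4]1[O:11][CH2:8][CH:5]=[CH2:2]`. The ring carbon C4 carries the ether oxygen O11, and O11 carries an allyl chain that runs C8, C5, C2. On one side of C4 stands a ring carbon with a trifluoromethoxy group; on the other side stands C6, which bears only a hydrogen. In the product `FC(F)(F)OC1=C[CH:9]=[CH:1][C@@H:6]([CH2:2][CH:5]=[CH2:8])[C:4]1=[O:11]` the allyl chain hangs on C6 through C2. C6-C2 forms and O11-C8 breaks. C4-O11 rises to a double bond, and so does C8-C5, while C5-C2 drops to a single bond. The saddle point is a chair in which six of the labelled atoms form a ring; the change at C1-C9 lies outside that ring.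

How high is the saddle point, and counted in what? A convention is needed before any energy: what follows is electronic energy at ωB97M-V/def2-TZVP on geometries from B3LYP-D3(BJ)/def2-SVP in the gas phase wherever nothing else is named, with each barrier counted from the reactant at its lowest located minimum. For this step the calculation gives a 39.8 kcal/mol barrier in electronic energy above the reactant at its lowest located minimum at ωB97M-V/def2-TZVP//B3LYP-D3(BJ)/def2-SVP in the gas phase.

What does the kind of energy do to that figure? With vibrations at their zero point, going from electronic energy to electronic energy with zero-point energy at B3LYP-D3(BJ)/def2-SVP in the gas phase lowers the barrier, counted from the reactant at its lowest located minimum, by 1.2 kcal/mol. One kind further on, going from electronic energy to enthalpy at B3LYP-D3(BJ)/def2-SVP in the gas phase lowers the barrier, counted from the reactant at its lowest located minimum, by 1.7 kcal/mol. The free energy of activation is the difference in free energy between the saddle point and the reactant, thermal and entropic terms included. The computed frequencies then lead to a 40.4 kcal/mol barrier in free energy (harmonic, 1 atm) above the reactant at its lowest located minimum at ωB97M-V/def2-TZVP//B3LYP-D3(BJ)/def2-SVP in the gas phase. Does the treatment of the soft vibrations matter? With it the same saddle point has a 39.6 kcal/mol barrier in free energy (low modes after Grimme, 1 atm) above the reactant at its lowest located minimum at ωB97M-V/def2-TZVP//B3LYP-D3(BJ)/def2-SVP in the gas phase.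

What do other levels make of the same geometries? Side by side, on the geometries optimised at B3LYP-D3(BJ)/def2-SVP, the saddle point's and those of the minima on both sides, the barrier in electronic energy above the reactant at its lowest located minimum in the gas phase comes to 32.9 kcal/mol at B3LYP-D3(BJ)/def2-SVP, 40.6 kcal/mol at M06-2X/6-31G(d), 37.9 kcal/mol at ωB97X-D/6-311+G(d,p) and 39.8 kcal/mol at ωB97M-V/def2-TZVP. As one shift, set against B3LYP-D3(BJ)/def2-SVP, M06-2X/6-31G(d)//B3LYP-D3(BJ)/def2-SVP raises the barrier, counted from the reactant at its lowest located minimum, by 7.7 kcal/mol, both in electronic energy in the gas phase. As another, set against B3LYP-D3(BJ)/def2-SVP, ωB97X-D/6-311+G(d,p)//B3LYP-D3(BJ)/def2-SVP raises the barrier, counted from the reactant at its lowest located minimum, by 5.0 kcal/mol, both in electronic energy in the gas phase.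

Does a surrounding medium count? In the one continuum, going from the gas phase to a conductor-like polarizable continuum model of acetonitrile at B3LYP-D3(BJ)/def2-SVP, in electronic energy, lowers the barrier, counted from the reactant at its lowest located minimum, by 1.6 kcal/mol. In the other, going from the gas phase to the SMD (solvation model based on density) continuum model of toluene at B3LYP-D3(BJ)/def2-SVP, in electronic energy, moves the barrier, counted from the reactant at its lowest located minimum, by 0.5 kcal/mol, which counts as about the same.

And the standard state? Changing it leaves a 40.4 kcal/mol barrier in free energy (harmonic, 1 M) above the reactant at its lowest located minimum at ωB97M-V/def2-TZVP//B3LYP-D3(BJ)/def2-SVP in the gas phase.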